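Notes to self, start from the drawing: `C=C/[CH:9]=[N+:2](/C)[O-:5].CCO[C:4](C)=[CH2:7]>>C=C[C@H:9]1[N:2](C)[O:5][CH2:7][C@:4]1(C)OCC`. On the left partner C9 carries a vinyl group and is double-bonded to N2; N2 carries a methyl group and the negatively charged oxygen O5, and N2 itself has the positive charge. On the right partner C4 carries a methyl group and an ethoxy group, and C7 is a methylene end. As drawn, from left to right, this step is a 1,3-dipolar cycloaddition of a nitrone to an alkene.

Two bonds form, C9-C4 and O5-C7. C9-N2 drops to a single bond, and C4-C7 drops to a single bond. The product `C=C[C@H:9]1[N:2](C)[O:5][CH2:7][C@:4]1(C)OCC` has a five-membered ring made of C9, N2, O5, C7 and C4, with the vinyl group on C9 and both the methyl and the ethoxy group on C4.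

The saddle point for this step is the exo one, and its reacting atoms form a ring of five atoms. It and the minima on both sides were optimised at B3LYP-D3(BJ)/def2-SVP; every other level here is a single point on those structures. Open questions for this one saddle point: how high is it at the level of its own geometry, what do the other levels give, and how far does each one sit from that first number?

Unless something else is named, an energy here is an electronic energy at B3LYP-D3(BJ)/def2-SVP in the gas phase and a barrier is counted from the separated molecules. The step starts from a 20.7 kcal/mol barrier above the separated molecules, in electronic energy at B3LYP-D3(BJ)/def2-SVP in the gas phase. Taking the single points in turn, the first gives a 31.6 kcal/mol barrier above the separated molecules, in electronic energy at B3LYP/def2-SVP//B3LYP-D3(BJ)/def2-SVP in the gas phase. Next comes a 23.8 kcal/mol barrier above the separated molecules, in electronic energy at M06-2X/6-311+G(d,p)//B3LYP-D3(BJ)/def2-SVP in the gas phase. The remaining one gives a 28.6 kcal/mol barrier above the separated molecules, in electronic energy at ωB97X-D/def2-TZVP//B3LYP-D3(BJ)/def2-SVP in the gas phase.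

Now the reaction energies, in the same order of levels. The series opens with a -14.9 kcal/mol reaction energy between the separate, relaxed molecules of the two sides, in electronic energy at B3LYP-D3(BJ)/def2-SVP in the gas phase. Then comes a -5.9 kcal/mol reaction energy between the separate, relaxed molecules of the two sides, in electronic energy at B3LYP/def2-SVP//B3LYP-D3(BJ)/def2-SVP in the gas phase. The third entry is a -21.0 kcal/mol reaction energy between the separate, relaxed molecules of the two sides, in electronic energy at M06-2X/6-311+G(d,p)//B3LYP-D3(BJ)/def2-SVP in the gas phase. The series closes with a -15.8 kcal/mol reaction energy between the separate, relaxed molecules of the two sides, in electronic energy at ωB97X-D/def2-TZVP//B3LYP-D3(BJ)/def2-SVP in the gas phase.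

Back to the barrier, and to the distance of each single point from the geometry's own level. From B3LYP-D3(BJ)/def2-SVP to B3LYP/def2-SVP//B3LYP-D3(BJ)/def2-SVP the barrier, counted from the separated molecules, rises by 10.9 kcal/mol; both barriers are in electronic energy in the gas phase. Then, from B3LYP-D3(BJ)/def2-SVP to M06-2X/6-311+G(d,p)//B3LYP-D3(BJ)/def2-SVP the barrier, counted from the separated molecules, rises by 3.1 kcal/mol; both barriers are in electronic energy in the gas phase. And then, from B3LYP-D3(BJ)/def2-SVP to ωB97X-D/def2-TZVP//B3LYP-D3(BJ)/def2-SVP the barrier, counted from the separated molecules, rises by 7.9 kcal/mol; both barriers are in electronic energy in the gas phase. Endo and exo go by the alkene's methyl group here, and not by its ether group.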